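The forecaster could see the structures and the bonds that change, and it could see no number of the calculation. The reaction as drawn is `c1(N2CCNCC2)c2c(cc(c[n:9]2)N2CCCC2=O)ccc1.C[CH2:2][Br:4]>>c12c(cccc2cc(c[n+:9]1[CH2:2]C)N1C(CCC1)=O)N1CCNCC1.[Br-:4]`. The reactants are the substrate and the bromoethane. The substrate is a fused two-ring heteroarene with N9 in one ring, bonded to two ring carbons and bearing no hydrogen. It carries a five-membered lactam ring, joined through the lactam nitrogen, and a six-membered piperazine ring, joined through one of its two nitrogens. In the bromoethane, C2 bears Br4 and a methyl group. N9-C2 forms and C2-Br4 breaks. Two neutral reactants give a cation, with the formal positive charge on N9, and a bromide anion.

In kind, the step is a displacement of halide from an alkyl halide by a pyridine-type nitrogen.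

The forecaster pictured a backside attack of the lone pair of N9 on C2, with bromide leaving from the opposite side. It reasoned that the transition state should be paid for almost entirely by the attraction within the separating pair, since two neutral molecules become a cation and an anion. The forecaster judged that the methyl group on C2 would add to the cost. The forecaster expected the nearby piperazine ring to add the larger cost, and it thought that donation from the amino nitrogen of that ring would offset part of it. The lactam group should matter little, the forecaster argued. It assumed that bringing two molecules together at a standard state would add a further cost in free energy. The forecaster expected C2-Br4 to be stretched well beyond its normal length at the saddle point. It expected N9-C2 to be fairly short there, and it pictured a late structure resembling an ion pair.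

The origin of both energies and geometries is a neural network potential named OrbMol v2. Numbers mean gas-phase free energy (298 K and 1 atm, Grimme's treatment of low modes), measured from the isolated molecules, save where noted.

For this step the calculation arrives at a barrier of 42.5 kcal/mol. The blind guess of 38.0 kcal/mol for the barrier turned out 4.5 kcal/mol too low. One initial conformer stands behind the barrier.

Next comes the question of how far each bond has changed. GFN2-xTB yielded both the charges and the Wiberg bond orders. The two changing bonds show an N9-C2 bond order of 0.43 in the transition state and a C2-Br4 bond order of 0.42.

The lengths complete the picture. The bond that breaks comes with C2-Br4 of length 1.96 Å at the path's start. The same bond appears with C2-Br4 measuring 2.62 Å in the transition structure. The forecast of 2.52 Å for C2-Br4 turned out 0.10 Å too short.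

The new bond remains to be placed. The optimised structures give an N9-C2 separation of 1.52 Å in the path's last minimum. Beside that stands N9-C2 measuring 1.94 Å in the transition structure. The guess of 2.03 Å for N9-C2 was 0.09 Å too long. The potential imitates ωB97M-V with def2-TZVPD.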